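In `CCC[C@@H:8]1[CH2:7][CH2:4][C:2]1=O>>CCC[CH:8]=[CH2:7].O=[C:2]=[CH2:4]` the bonds to break are C4-C7 and C8-C2, and the bonds to build up are C4-C2 and C7-C8.

The step drawn here, read from left to right, is a [2+2] cycloreversion of a cyclobutanone to a ketene and an alkene.

Start with the left side, the way you would read any structure on a reaction scheme. The starting material is a cyclobutanone with a propyl chain on the ring. The ring has four atoms: C2, C4, C7 and C8. C2 is the carbonyl carbon, and it carries the ring's only oxygen. C4 and C8 are the two ring carbons bonded to C2. C4 is a plain methylene. C8 holds one hydrogen and the propyl chain, and it is a stereocentre as drawn. C7 is the second methylene, bonded to C4 and C8, with no bond to C2.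

Now walk round the ring. C4-C7 joins the two methylene carbons. C8-C2 joins the carbon with the propyl chain to the carbonyl carbon. These two bonds share no atom, and both of them break in the same step. That cuts the ring into two fragments of two carbons each, and no new bond joins atoms that were apart in the reactant.

The first fragment holds C2 and C4. C4-C2 rises to a double bond, and the carbon-oxygen double bond stays on C2, which gives ketene, `[CH2:4]=[C:2]=O`, with C4 as its methylene end. The second fragment holds C7 and C8. C7-C8 rises to a double bond, which gives the alkene, `[CH2:7]=[CH:8]CCC`, with C7 as a methylene end and the propyl chain still on C8. The stereocentre at C8 is gone in this product, where C8 has one hydrogen, the chain and its double bond to C7.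

So one ring molecule goes to two open molecules, and the propyl chain ends up on the alkene. How far have C4-C7 and C8-C2 each come at the saddle point of this step?

Energies are electronic, at B3LYP-D3(BJ)/def2-SVP in the gas phase, counted from the minimum at the reactant end of the path; how far a bond has come means the share made of its change in Wiberg bond order between the path's two ends. The barrier comes to 53.4 kcal/mol, the reaction energy to +24.0 kcal/mol. The saddle point has C4-C7 at 2.46 Å (bond order 0.34) and C8-C2 at 1.76 Å (bond order 0.60). 52%: so far, on the mean, the two breaking bonds have come at the saddle point; over 32 steps of the class, computed alike, the median is 52%, and the middle eight tenths run from 49% to 56%: this step lies inside that span. Up to a reaction energy of +22.7 kcal/mol, their median, these steps make up the less uphill half, with saddle points at a median of 51%; the other half at 52%: in this class the two halves do not part clearly; this step is of the more uphill half. Beside two other classes computed alike, from the most downhill on, each with its median reaction energy and the median of how far the bonds have come at its saddle points: a Diels-Alder reaction, 3,848 steps: -34.9 kcal/mol, 35%; a cycloreversion of a primary ozonide to a carbonyl oxide and a carbonyl compound, 32 steps: -10.1 kcal/mol, 54%; this step's class, 32 steps: +22.7 kcal/mol, 52%. Over the steps of this step's class the bond in C4-C7's place is the further along at the saddle point in 97 of every 100, the one in C8-C2's place in 0; in 3 the two are level or no call can be made; in this step C4-C7 is the further along.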